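`COc1cccc([S@@H+:7][Si-:1](C)C)c1`

A: Start with the left-hand structure. S7 carries a hydrogen, H7, an aryl ring with a methoxy group meta to the sulfur, and Si1, and Si1 carries two methyl groups. S7 has a formal plus charge and Si1 a formal minus charge.

B: Then write out the step with its labels.

A: `COc1cccc([S@@H+:7][Si-:1](C)C)c1>>COc1cccc([S:7][SiH:1](C)C)c1` On the right both formal charges are gone, and H7 stands on silicon. Si1-H7 forms and S7-H7 breaks.

B: What do we call it?

A: As drawn, from left to right, this step is a shift of a hydrogen from sulfur to silicon in the Lewis adduct of a silylene with a single thiol molecule, the second half of the insertion into the S-H bond, computed in the gas phase.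

B: So how high is the barrier? There is one saddle point, but how many numbers can it carry, and from which zero is each one counted?

A: The convention comes first: unless something else is named, an energy here is an electronic energy at ωB97M-V/def2-TZVP on geometries from B3LYP-D3(BJ)/def2-SVP in the gas phase and a barrier is counted from the reactant at its lowest located minimum. The calculation finds an 11.3 kcal/mol barrier in electronic energy above the reactant at its lowest located minimum at ωB97M-V/def2-TZVP//B3LYP-D3(BJ)/def2-SVP in the gas phase.

B: Now add zero-point energy.

A: The saddle point then stands at a 9.4 kcal/mol barrier in electronic energy with zero-point energy above the reactant at its lowest located minimum at ωB97M-V/def2-TZVP//B3LYP-D3(BJ)/def2-SVP in the gas phase.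

B: And enthalpy?

A: Here the step has a 9.2 kcal/mol barrier in enthalpy above the reactant at its lowest located minimum at ωB97M-V/def2-TZVP//B3LYP-D3(BJ)/def2-SVP in the gas phase.

B: Go on to free energy.

A: The computed value is a 9.8 kcal/mol barrier in free energy (harmonic, 1 atm) above the reactant at its lowest located minimum at ωB97M-V/def2-TZVP//B3LYP-D3(BJ)/def2-SVP in the gas phase.

B: What happens to the low modes?

A: Treated after Grimme, they give a 9.7 kcal/mol barrier in free energy (low modes after Grimme, 1 atm) above the reactant at its lowest located minimum at ωB97M-V/def2-TZVP//B3LYP-D3(BJ)/def2-SVP in the gas phase.

B: What about the standard state?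

A: A standard state is the reference concentration of a dissolved species, the one at which its free energy is quoted. On that footing the harmonic treatment gives a 9.8 kcal/mol barrier in free energy (harmonic, 1 M) above the reactant at its lowest located minimum at ωB97M-V/def2-TZVP//B3LYP-D3(BJ)/def2-SVP in the gas phase, and the Grimme treatment gives a 9.7 kcal/mol barrier in free energy (low modes after Grimme, 1 M) above the reactant at its lowest located minimum at ωB97M-V/def2-TZVP//B3LYP-D3(BJ)/def2-SVP in the gas phase.

B: Every one of those starts from the reactant at its lowest located minimum. Does the path offer another starting point?

A: Yes, the minimum at its reactant end, and from there the step has an 11.1 kcal/mol barrier in electronic energy above the minimum at the reactant end of the path at ωB97M-V/def2-TZVP//B3LYP-D3(BJ)/def2-SVP in the gas phase.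

B: Where does the step lead?

A: It leads to the neutral product `COc1cccc(S[SiH](C)C)c1`, with hydrogen on silicon. The geometry level gives a -55.6 kcal/mol reaction energy in electronic energy between the minima at the two ends of the path at B3LYP-D3(BJ)/def2-SVP in the gas phase. The single-point level gives a -58.0 kcal/mol reaction energy in electronic energy between the minima at the two ends of the path at ωB97M-V/def2-TZVP//B3LYP-D3(BJ)/def2-SVP in the gas phase.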